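Question: for the ring opening of `C/C=C(\C)[C:9]1(N)[O:2][O:8]1` to `C/C=C(C)/C(N)=[O+]\[O-]`, how high is the barrier, and how does the number move when the same structures are evaluated at other levels of theory?

The bonds change within a ring of three atoms, C9, O2 and O8, and at the saddle point these reacting atoms still form that ring of three. With labels the step is `C/C=C(\C)[C:9]1(N)[O:2][O:8]1>>C/C=C(C)/[C:9](N)=[O+:2]\[O-:8]`. In the reactant C9 carries four substituents: the amino group, the butenyl carbon, and the two oxygen atoms O2 and O8, which are also bonded to each other. In the product C9 keeps the amino group, the butenyl carbon and O2. The C9-O8 bond breaks. The C9-O2 bond rises to a double bond. The link between O2 and O8 stays in place, and the drawn product bears a positive formal charge on O2 and a negative one on O8. No atom leaves the molecule and none joins it, so the step is an isomerisation of one molecule.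

Three things are open. How high is the climb to the saddle point at the level that gave the structures? What do the other levels give on those same structures? By how much does each of them move the number?

An energy needs its convention stated once: barriers are counted from the minimum at the reactant end of the path; unless something else is named they are given in electronic energy, in the gas phase, at B3LYP-D3(BJ)/def2-SVP.

For the heights, keeping the structures of the saddle point and of the minima on both sides as B3LYP-D3(BJ)/def2-SVP gave them, the barrier in electronic energy above the minimum at the reactant end of the path in the gas phase is 25.2 kcal/mol at B3LYP-D3(BJ)/def2-SVP, 25.7 kcal/mol at B3LYP/def2-SVP and 27.8 kcal/mol at ωB97M-V/def2-TZVP.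

The energy from one end of the path to the other is a separate matter. At the geometry's own level the calculation gives a 12.3 kcal/mol reaction energy in electronic energy between the minima at the two ends of the path at B3LYP-D3(BJ)/def2-SVP in the gas phase. Next in the order of levels, the calculation gives a 12.7 kcal/mol reaction energy in electronic energy between the minima at the two ends of the path at B3LYP/def2-SVP//B3LYP-D3(BJ)/def2-SVP in the gas phase. For the remaining level the calculation gives an 18.1 kcal/mol reaction energy in electronic energy between the minima at the two ends of the path at ωB97M-V/def2-TZVP//B3LYP-D3(BJ)/def2-SVP in the gas phase.

Now the shifts of the barrier, in the same order of levels. As for the dispersion term, at B3LYP-D3(BJ)/def2-SVP, in electronic energy, the D3(BJ) dispersion term moves the barrier, counted from the minimum at the reactant end of the path, by 0.5 kcal/mol, which counts as about the same. As for the remaining level, set against B3LYP-D3(BJ)/def2-SVP, ωB97M-V/def2-TZVP//B3LYP-D3(BJ)/def2-SVP raises the barrier, counted from the minimum at the reactant end of the path, by 2.6 kcal/mol, both in electronic energy in the gas phase.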